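The question: for the step `CC[C:9]#[N+:7][CH2-:6].CC(C)[C:3]#[C:2]C>>CC[C:9]1=[N:7][CH2:6][C:2](C)=[C:3]1C(C)C`, how high is the barrier, how long are the two forming bonds at the transition state, and where along the path does that transition state lie?

The forecaster reasoned that the negatively charged carbon C6 would push electrons into the empty orbital of the triple bond. As drawn, from left to right, this step is a 1,3-dipolar cycloaddition of a nitrile ylide to an alkyne. Partner A is `[CH2-:6][N+:7]#[C:9]CC`, which bears C6, N7 and C9, and partner B is `C[C:2]#[C:3]C(C)C`, which bears C2 and C3.

The drawing fixes the connections. In partner A the methylene end C6 is joined to N7, N7 carries the formal positive charge, and a triple bond joins N7 to C9, which bears an ethyl group. Partner B has no formal charge. Its triple bond C3-C2 bears an isopropyl group on C3 and a methyl group on C2. Two bonds form, C9-C3 and C6-C2. On the right of the arrow, C3-C2 is drawn as a double bond, and a double bond joins N7 to C9. The product `CC[C:9]1=[N:7][CH2:6][C:2](C)=[C:3]1C(C)C` holds a five-membered ring. Each carbon keeps its substituent: the ethyl group stays on C9, the isopropyl group on C3 and the methyl group on C2.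

The forecaster pictured C6 as the end of the dipole with the large orbital coefficient, probably mistakenly, since in a simple nitrile ylide the larger HOMO coefficient usually lies on the nitrile carbon, here C9. The forecaster judged that the methyl and isopropyl groups would make partner B a poor acceptor. It reasoned that the electronic match would be mediocre. The forecaster expected a barrier clearly above that of an activated partner, and it thought that the high-lying orbitals of the dipole would still keep the climb in check. The forecaster argued that the climb from the complex would also include the loss of residual translational and rotational freedom.

For the geometry, the forecaster expected the isopropyl group on C3 and the ethyl group on C9 to keep C9-C3 long. It expected C6 to come closer to the methyl-bearing C2, so the two forming bonds should differ in length. The forecaster reasoned that trading two pi bonds for two sigma bonds would make the step strongly exothermic. It concluded that the transition state should lie early with both forming bonds still long.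

Now the computed answer. Unless the sentence names something else, read every energy as free energy (harmonic, 1 M) at ωB97M-V/def2-TZVP on geometries from B3LYP-D3(BJ)/def2-SVP in the gas phase and every barrier as measured from the complex of the two partners.

The frontier orbitals start the account, with the HOMO of partner A at -5.3 eV at B3LYP-D3(BJ)/def2-SVP and the LUMO of partner A at -0.1 eV at B3LYP-D3(BJ)/def2-SVP. Beside these stand the HOMO of partner B at -6.8 eV at B3LYP-D3(BJ)/def2-SVP and the LUMO of partner B at 1.2 eV at B3LYP-D3(BJ)/def2-SVP. Across the pair, the gap from the HOMO of partner A to the LUMO of partner B at B3LYP-D3(BJ)/def2-SVP, 6.5 eV, and the gap from the HOMO of partner B to the LUMO of partner A at B3LYP-D3(BJ)/def2-SVP, 6.7 eV, are about the same.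

The next item is the price of reshaping the two molecules for the saddle point. The electronic distortion energy of partner B at B3LYP-D3(BJ)/def2-SVP in the gas phase, 8.9 kcal/mol, is smaller than that of partner A, 10.3 kcal/mol. Against this cost stands an electronic interaction energy of -11.0 kcal/mol between the two distorted partners at the transition state at B3LYP-D3(BJ)/def2-SVP in the gas phase.

On the height of the saddle point, the barrier in free energy (harmonic, 1 M) above the complex of the two partners in the gas phase, always with the saddle point and the minima on both sides as optimised at B3LYP-D3(BJ)/def2-SVP, comes to 17.1 kcal/mol at B3LYP-D3(BJ)/def2-SVP, 15.9 kcal/mol at PBE0-D3(BJ)/def2-SVP, 19.8 kcal/mol at ωB97X-D/6-311+G(d,p), 19.3 kcal/mol at ωB97X-D/def2-SVP and 18.4 kcal/mol at ωB97M-V/def2-TZVP. The blind forecast of 18.0 kcal/mol for the barrier in free energy (harmonic, 1 M) above the complex of the two partners at ωB97M-V/def2-TZVP//B3LYP-D3(BJ)/def2-SVP in the gas phase turned out 0.4 kcal/mol too low, which counts as a hit. Beyond the saddle point comes a reaction energy of -78.7 kcal/mol between the minima at the two ends of the path, in free energy (harmonic, 1 M) at ωB97M-V/def2-TZVP//B3LYP-D3(BJ)/def2-SVP in the gas phase. The path runs in one stage.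

The geometry of the saddle point answers the second part of the question. The optimised structure has a C9-C3 distance of 2.45 Å at the transition state. The forecast of 2.48 Å for C9-C3 turned out 0.03 Å too long, which counts as a hit. At the other end of the dipole, the same structure has a C6-C2 distance of 2.50 Å. The forecast of 2.22 Å for C6-C2 turned out 0.28 Å too short. Set side by side, C6-C2 at the transition state, 2.50 Å, is longer than C9-C3, 2.45 Å. For reference, the ring in the calculation closes with a C9-C3 distance of 1.49 Å at the product end of the path and a C6-C2 distance of 1.51 Å.

The third part of the question needs bond orders. Charges are IAO charges and bond orders are Wiberg bond orders in the IAO basis, at B3LYP-D3(BJ)/def2-SVP. The saddle point carries C9-C3 with a bond order of 0.20 at the transition state and C6-C2 with a bond order of 0.20. The bonds already present stand at C3-C2 with a bond order of 2.58 and C6-N7 with a bond order of 1.46. Charge moves between the molecules as well: partner A has given up 0.10 e of charge at the transition state, and partner B has taken up 0.10 e of charge at the transition state.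

Measured against the product, C9-C3 has covered 19% of the way to its product bond order at the transition state, and C6-C2 has covered 20% of the way to its product bond order. At the transition state, C6-C2 and C9-C3 are about equally far along. The two forming bonds have made 19% of their change in bond order on average at the transition state. The blind forecast that the transition state would be early holds: the transition state is early.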